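`COC(=O)C[C:2](=[O:3])[CH2:1][Si:9](C)(C)C>>COC(=O)C[C:2]([O:3][Si:9](C)(C)C)=[CH2:1]`

`C[Si:9](C)(C)[CH2:1][C:2](C1CC1)=[O:3]>>C[Si:9](C)(C)[O:3][C:2](C1CC1)=[CH2:1]`

The two reactions drawn here belong to one class: read from left to right, each is a 1,3-shift of a silyl group from carbon to oxygen.

One group on C2 is all that differs between the two structures. In the (methoxycarbonyl)methyl member, C2 carries a methylene that leads on to a methyl ester; in the cyclopropyl member, C2 carries a three-membered carbon ring, bonded to C2 through one ring carbon. Everything else in the two molecules is alike. Each is a ketone with C2 as its carbonyl carbon and O3 as its oxygen. The other neighbour of C2 is the methylene carbon C1, and C1 holds a trimethylsilyl group through the silicon atom Si9. In both reactions the new bond Si9-O3 forms and Si9-C1 breaks. In the same step C2-O3 drops to a single bond and C1-C2 rises to a double bond. The changed group takes part in none of these bonds. It sits on C2, an atom that keeps all its neighbours, right next to C1 and O3, the two atoms that lose and gain silicon. Each product is a silyl enol ether with a terminal methylene at C1, the trimethylsilyl group on O3 and the changed group still on C2.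

The geometries come from B3LYP-D3(BJ)/def2-SVP for both kinds of energy, the harmonic frequencies from the same level; a gap is called only where it is larger than 1.0 kcal/mol; all barriers here come from one level, B3LYP-D3(BJ)/def2-SVP, in the gas phase; either member's barrier starts from the reactant at its lowest located minimum; the free energies are for 298.15 K, each molecule taken as an ideal gas at 1 atm.

In electronic energy the barrier is 36.6 kcal/mol for the (methoxycarbonyl)methyl member and 34.1 kcal/mol for the cyclopropyl member, a gap of 2.5 kcal/mol with the cyclopropyl member as the lower.

In free energy one finds a barrier of 35.1 kcal/mol for the (methoxycarbonyl)methyl member and of 34.3 kcal/mol for the cyclopropyl member: 0.8 kcal/mol apart, and so too close to call.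

Between electronic energy and free energy the two barriers move by -1.5 kcal/mol (the (methoxycarbonyl)methyl member) and +0.2 kcal/mol (the cyclopropyl member); the gap between the two, counted as the cyclopropyl member's barrier less the (methoxycarbonyl)methyl member's, changes from -2.5 kcal/mol to -0.8 kcal/mol, by 1.7 kcal/mol.

For the 196 pairs counted in this class, which 185 reactions make up, the sizes of the moves have these medians: 0.4 kcal/mol for a barrier, 0.5 kcal/mol for a gap; for eight of ten gaps the move is 0.9 kcal/mol or less; where the gap is called in electronic energy, in 127 pairs, the order holds in free energy in 105, turns in none and is too close to call in 22; the count takes in this pair too.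

Turning to a further pair of the class, the gap in electronic energy carries over to free energy as it is, within 0.9 kcal/mol in eight cases of ten; a single barrier moves no further here than a gap: 0.4 kcal/mol in the median against 0.5 kcal/mol; these numbers leave aside how near the harmonic treatment comes to the truth.

With 1.7 kcal/mol, the move of this pair's gap lies beyond the allowance of 0.9 kcal/mol; the cyclopropyl member has the lower barrier in electronic energy; in free energy the two are too close to call.

How often such an estimate holds was counted on some computed cases of the class; for further cases it may hold less often.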